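The step as drawn: `[nH]1c2c(c(c1)-c1cc3c([n:1]c1)c(OC)c(cc3)OC)cccc2.[CH3:4][Br:9]>>c12c(ccc(OC)c1OC)cc(-c1c3ccccc3[nH]c1)c[n+:1]2[CH3:4].[Br-:9]`. N1 sits in a six-membered ring fused to a second six-membered ring, and it bears neither a hydrogen nor a substituent. One neighbour of N1 is a ring carbon bearing hydrogen. The next carbon round that ring carries the indole unit. The other neighbour of N1 is a fusion carbon. The carbon beside that fusion carbon carries a methoxy group, and the carbon beyond it carries a second methoxy group. On the other molecule, C4 is a methyl carbon with three hydrogens and Br9 on it, and nothing else.

The step is an SN2 attack on an alkyl halide by the ring nitrogen of a pyridine-type ring.

The bookkeeping is short: one bond forms, N1-C4, and one breaks, C4-Br9. In the product N1 carries a formal positive charge, and Br9 stands apart as bromide with a formal negative charge. That leaves a few open questions. How long are these two bonds at the transition state? How close to a straight line do N1, C4 and Br9 come? How far has each bond changed there, which molecule gives up electrons, and how large is the barrier?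

Two reference lengths help here: the calculation shows C4-Br9 of length 1.94 Å in the path's first minimum and N1-C4 measuring 1.47 Å at the product end of the path. The optimised saddle point has 1.92 Å for N1-C4 and 2.51 Å for C4-Br9 at the saddle, with an angle N1-C4-Br9 of 177° in the transition structure.

Now for how far each bond has changed. Throughout, charges and Wiberg bond orders are those of GFN2-xTB. The two reacting bonds show a bond order of 0.42 for N1-C4 at the transition state and a bond order of 0.50 for C4-Br9.

Which molecule gives up electrons? The substrate has given up charge at the saddle point, and the bromomethane has taken up charge at the saddle point.

That leaves the height of the climb. The neural network potential OrbMol v2 yielded both geometries and energies. For the energy, the measure is gas-phase free energy (1 atm, 298 K, low modes treated after Grimme), from the separated molecules, if nothing else is said. For this step the calculation yields a 37.8 kcal/mol barrier. The path was followed from a single starting conformer. The potential mimics ωB97M-V with def2-TZVPD.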